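`CO[C:5]1=[N:8][C@H:1](COC(C)=O)[CH2:9]1>>CO[C:5](/[N:8]=[CH:1]/COC(C)=O)=[CH2:9]`

`CO[C:5]1=[N:8][C@H:1](C2OCCO2)[CH2:9]1>>CO[C:5](/[N:8]=[CH:1]/C1OCCO1)=[CH2:9]`

The two reactions drawn here belong to one class: read from left to right, each is a four-electron ring opening of a 1-azetine.

The acetoxymethyl member and the 1,3-dioxolan-2-yl member share the same core and the same bond changes. That core is a four-membered ring of three carbons and one nitrogen. Going round it, C5 carries a methoxy group and is double-bonded to N8, N8 is joined to C1, C1 is joined to C9, and C9 is a ring methylene joined back to C5. In both reactions one bond breaks, C9-C1, and the ring opens. C9-C5 rises to a double bond, N8-C1 rises to a double bond, and C5-N8 drops to a single bond.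

The one change between the members is the group on C1, an atom that loses a bond. In the acetoxymethyl member, C1 carries a methylene linked through oxygen to an acetyl group. In the 1,3-dioxolan-2-yl member, C1 carries a five-membered ring with two oxygens, attached by the carbon between them. Each product is an open chain: C9 is now a terminal methylene on C5, C5 keeps its methoxy group and is joined to N8, and C1 is an imine carbon holding the group.

Gaps of 1.0 kcal/mol or less are left uncalled; all barriers here are electronic energies in the gas phase; both members' barriers are counted from the reactant at its lowest located minimum; both levels use one set of geometries, optimised at B3LYP-D3(BJ)/def2-SVP.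

The acetoxymethyl member comes to a barrier of 35.7 kcal/mol at B3LYP-D3(BJ)/def2-SVP, the 1,3-dioxolan-2-yl member to one of 38.1 kcal/mol; the gap is 2.4 kcal/mol, and the lower barrier is the acetoxymethyl member's.

The acetoxymethyl member's barrier stands at 34.5 kcal/mol and the 1,3-dioxolan-2-yl member's at 36.0 kcal/mol at B3LYP-D3(BJ)/def2-TZVP; between the two lies a gap of 1.5 kcal/mol, the acetoxymethyl member being the lower.

With the change of level the acetoxymethyl member's barrier moves by -1.2 kcal/mol and the 1,3-dioxolan-2-yl member's by -2.1 kcal/mol; taken as the 1,3-dioxolan-2-yl member's barrier less the acetoxymethyl member's, the gap is +2.4 kcal/mol at B3LYP-D3(BJ)/def2-SVP and +1.5 kcal/mol at B3LYP-D3(BJ)/def2-TZVP, a move of 0.9 kcal/mol.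

Taking the counted pairs of the class together, 399 pairs of 336 reactions, by size, the median move is 1.3 kcal/mol for a barrier and 0.3 kcal/mol for a gap, and eight gaps of ten move by 1.0 kcal/mol or less; the order that is called at B3LYP-D3(BJ)/def2-SVP, in 266 pairs, stands at B3LYP-D3(BJ)/def2-TZVP in 243, is turned round in none and is too close to call in 23; this pair is among those counted.

Turning to a further pair of the class, the gap at B3LYP-D3(BJ)/def2-SVP stands for the gap at B3LYP-D3(BJ)/def2-TZVP, give or take 1.0 kcal/mol in eight cases of ten; against a gap's 0.3 kcal/mol, a barrier's own median move is 1.3 kcal/mol: twice as much or more; these numbers are on the change of level alone, not on how true either level is.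

Here the gap moves by 0.9 kcal/mol, which is within the allowance of 1.0 kcal/mol; and the order stands: the lower barrier is the acetoxymethyl member's at B3LYP-D3(BJ)/def2-SVP and at B3LYP-D3(BJ)/def2-TZVP.

How often such an estimate holds was counted on some computed cases of the class; for further cases it may hold less often.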